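Bonds to make and break in `CO[CH2:2][C@@H:7](C)[O:8][C:1](C)=[O:3]>>CO/[CH:2]=[CH:7]/C.C[C:1](=[O:8])[OH:3]`: H2-O3 has to form, H2-C2 and C7-O8 have to break, C2-C7 rises to a double bond, O8-C1 rises to a double bond, and C1-O3 drops to a single bond.

As drawn, from left to right, this step is an ester pyrolysis (syn elimination of an acid from a carboxylic or carbonic ester).

Start on the left. The ester is an acetate whose alcohol part is a chain of C2, C7 and a methyl carbon. C7 is the chain carbon that carries the ester oxygen O8. C7 also carries one hydrogen and a methyl group, and it is a stereocentre as drawn. Its neighbour in the chain is C2, a methylene carbon with H2, a second hydrogen and a methoxy group, bonded through the methoxy oxygen. On the acetate side, C1 holds O8 by a single bond, O3 by a double bond, and a methyl group.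

Now the right side, which has two molecules. One is the enol ether `C/[CH:7]=[CH:2]/OC`. Here C2 and C7 are joined by a double bond, C2 keeps its methoxy group and one hydrogen, and C7 keeps its methyl group and its hydrogen. It is drawn with the methoxy group and the methyl group on opposite sides of that double bond. The other is acetic acid, `C[C:1](=[O:8])[OH:3]`. The former H2 now sits on O3, the old carbonyl oxygen, which has become the hydroxyl oxygen. O8, the old ester oxygen, has become the carbonyl oxygen. The two oxygens on C1 have swapped roles.

Walking through the step: H2 goes from carbon C2 over to O3, C7 gives up O8, and the acetate part leaves the chain as the acid, carrying H2 with it. All six changes on the list belong to this one step. At the saddle point the reacting atoms form a ring of six atoms: C2, H2, O3, C1, O8 and C7. Outside that ring, the methoxy group sits on C2, the carbon that gives up H2. A methyl group sits on C7, the carbon that gives up O8, and another methyl group sits on C1.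

How far along have the bonds come at the saddle point, and where does this step stand among its like?

At B3LYP-D3(BJ)/def2-SVP in the gas phase: electronic energies, counted from the minimum at the reactant end of the path; a bond's progress is the share made of its change in Wiberg bond order between the path's two ends. The barrier comes to 44.7 kcal/mol, the reaction energy to +7.4 kcal/mol. At the saddle point H2-O3 measures 1.34 Å (bond order 0.33), H2-C2 measures 1.29 Å (bond order 0.50) and C7-O8 measures 2.09 Å (bond order 0.30). 52%: so far, on the mean, the three forming and breaking bonds have come at the saddle point; over 208 steps of the class, computed alike, the median is 53%, and the middle eight tenths run from 50% to 55%: this step lies inside that span. Of these steps the half with a reaction energy of +8.8 kcal/mol or under has its saddle points at a median of 52%, the other half at 53%: within a point of each other: in this class the two halves do not part; this step is of the less uphill half. Three classes, computed alike and ordered by their median reaction energies, each with that median and, behind it, the median of how far the bonds have come at its saddle points: 177 steps of the kind an epoxidation of an alkene by a peracid (the Prilezhaev reaction): -53.6 kcal/mol, 27%; 53 steps of the kind a [2+2] cycloaddition of a ketene with an alkene to a cyclobutanone: -28.4 kcal/mol, 41%; this step's own class, 208 steps: +8.8 kcal/mol, 53%. Eight of ten or more of the steps of this step's class keep within 3 points of its median; allow for as much on a next step of the class.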